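`c1ccc([N-:2][N+:9]#[CH:5])cc1.CO[C:1]#[CH:4]`

Two bonds have to be made, C5-C4 and N2-C1, and none has to be broken outright: that is the whole bookkeeping of `c1ccc([N-:2][N+:9]#[CH:5])cc1.CO[C:1]#[CH:4]>>CO[c:1]1[n:2](-c2ccccc2)[n:9][cH:5][cH:4]1`. As a synthetic chemist I read the two molecules on the left first.

One of them is `[CH:5]#[N+:9][N-:2]c1ccccc1`. Its phenyl ring is attached to N2, which carries the formal negative charge. N2 is joined to N9, which carries the formal positive charge, and N9 is drawn with a triple bond to C5, a carbon with one hydrogen on it. The other molecule is `[CH:4]#[C:1]OC`, a short alkyne. C1 carries the methoxy group through its oxygen, C4 carries one hydrogen, and a triple bond joins C1 and C4.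

On the right stands `CO[c:1]1[cH:4][cH:5][n:9][n:2]1-c1ccccc1`, a five-membered ring made of N2, N9, C5, C4 and C1. The phenyl ring is still attached to N2, the methoxy group is still attached to C1, and C5 and C4 each still carry their hydrogen. The two ends of the first molecule, N2 and C5, are the atoms that take up the second molecule, through C1 and C4. In the new ring N2 is the neighbour of C1, so the methoxy group stands on the carbon next to the nitrogen with the phenyl ring.

As drawn, from left to right, this step is a 1,3-dipolar cycloaddition of a nitrile imine to an alkyne.

The height of the climb and the place of its top are what the drawing leaves open, and for those I turn to the calculation. Unless something else is named, an energy here is an electronic energy at B3LYP-D3(BJ)/def2-SVP in the gas phase and a barrier is counted from the complex of the two partners. The bond orders are of Wiberg's kind, in the IAO basis.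

Where do C5 and C4, and N2 and C1, stand near the start of the stretch in which the bonds change? In the calculation, 2% into the stretch of the path in which the bonds change, the electronic energy at B3LYP-D3(BJ)/def2-SVP in the gas phase stands at 8.8 kcal/mol above the complex of the two partners; C5-C4 is 2.65 Å long (bond order 0.08), N2-C1 is 2.54 Å long (0.07).

The atoms to keep an eye on are still C5, C4, N2 and C1. Where does the transition state lie? 18% of the stretch of the path in which the bonds change lies before the transition state.

How high is the climb to it? The calculation gives a barrier of 11.1 kcal/mol above the complex of the two partners, in electronic energy at B3LYP-D3(BJ)/def2-SVP in the gas phase. Right beside it stands a barrier of 13.1 kcal/mol above the complex of the two partners, in electronic energy at ωB97M-V/def2-TZVP//B3LYP-D3(BJ)/def2-SVP in the gas phase.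

How much of the change in C5-C4 and N2-C1 has happened at the top? The two forming bonds have made 14% of their change in bond order at the transition state, on average: by that measure (under 40% early, over 60% late) it is early; where it lies on the way, in per cent of the stretch, is another measure. Along the path the bonds change in one stage.

On the far side of the top I read C5-C4 and N2-C1 again: 26% into the stretch of the path in which the bonds change, the electronic energy at B3LYP-D3(BJ)/def2-SVP in the gas phase stands at 10.1 kcal/mol above the complex of the two partners; C5-C4 is 2.28 Å long (bond order 0.31), N2-C1 is 2.33 Å long (0.23). At 26% of that stretch the path is not yet at its end: the energy there lies 119.0 kcal/mol above the minimum at the product end of the path. The calculation assigns the step a reaction energy of -108.9 kcal/mol between the minima at the two ends of the path, in electronic energy at B3LYP-D3(BJ)/def2-SVP in the gas phase.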